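I read the bonds off `CO/[CH:1]=[CH:2]/[CH:9]=[CH2:8].C[C:5](c1ccco1)=[S:6]>>CO[C@@H:1]1[CH:2]=[CH:9][CH2:8][C@:5](C)(c2ccco2)[S:6]1`: C8-C5 forms and C1-S6 forms. C5-S6 drops to a single bond. C8-C9 drops to a single bond, C2-C1 drops to a single bond, and C9-C2 rises to a double bond. The atoms C1, C2, C9, C8, C5 and S6 close a ring of six atoms in the product. As drawn, from left to right, this step is a hetero-Diels-Alder reaction of a diene with a thiocarbonyl compound. At the transition state the reacting atoms form a ring of six atoms, and its shape is endo.

Now I ask about the saddle point. How high is it? Which kind of energy do I quote? From which zero do I count? I fix my convention now: unless the sentence names something else, read every energy as electronic energy at ωB97M-V/def2-TZVP on geometries from B3LYP-D3(BJ)/def2-SVP in the gas phase and every barrier as measured from the separated molecules.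

I start with the bare electronic energy, and the calculation gives a barrier of 12.3 kcal/mol above the separated molecules, in electronic energy at ωB97M-V/def2-TZVP//B3LYP-D3(BJ)/def2-SVP in the gas phase. I move on to zero-point energy and write down a barrier of 13.4 kcal/mol above the separated molecules, in electronic energy with zero-point energy at ωB97M-V/def2-TZVP//B3LYP-D3(BJ)/def2-SVP in the gas phase. Enthalpy is next, and I note a barrier of 13.0 kcal/mol above the separated molecules, in enthalpy at ωB97M-V/def2-TZVP//B3LYP-D3(BJ)/def2-SVP in the gas phase.

Next I need the quantity that enters the rate of the step, the gap between the transition state and the starting point of the count with all thermal terms included. I take the harmonic treatment to begin with and get a barrier of 26.3 kcal/mol above the separated molecules, in free energy (harmonic, 1 atm) at ωB97M-V/def2-TZVP//B3LYP-D3(BJ)/def2-SVP in the gas phase. I turn to the low modes, and their treatment brings a barrier of 27.4 kcal/mol above the separated molecules, in free energy (low modes after Grimme, 1 atm) at ωB97M-V/def2-TZVP//B3LYP-D3(BJ)/def2-SVP in the gas phase.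

The standard state comes next. The harmonic treatment now stands at a barrier of 24.4 kcal/mol above the separated molecules, in free energy (harmonic, 1 M) at ωB97M-V/def2-TZVP//B3LYP-D3(BJ)/def2-SVP in the gas phase. With the low modes treated again, I write a barrier of 25.5 kcal/mol above the separated molecules, in free energy (low modes after Grimme, 1 M) at ωB97M-V/def2-TZVP//B3LYP-D3(BJ)/def2-SVP in the gas phase.

Until now my zero has been the separated molecules. The two partners also form a complex, and I can count from that minimum instead. I go back to electronic energy, where this zero gives a barrier of 14.6 kcal/mol above the complex of the two partners, in electronic energy at ωB97M-V/def2-TZVP//B3LYP-D3(BJ)/def2-SVP in the gas phase. I keep the same zero for enthalpy and have a barrier of 14.1 kcal/mol above the complex of the two partners, in enthalpy at ωB97M-V/def2-TZVP//B3LYP-D3(BJ)/def2-SVP in the gas phase. For free energy with the low modes treated, I commit to a barrier of 16.8 kcal/mol above the complex of the two partners, in free energy (low modes after Grimme, 1 atm) at ωB97M-V/def2-TZVP//B3LYP-D3(BJ)/def2-SVP in the gas phase.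

Where does the step lead? It ends in the ring `CO[C@@H]1C=CC[C@](C)(c2ccco2)S1`. The step has a reaction energy that comes to -21.6 kcal/mol between the minima at the two ends of the path, in electronic energy at B3LYP-D3(BJ)/def2-SVP in the gas phase. It also has a reaction energy that comes to -29.6 kcal/mol between the minima at the two ends of the path, in electronic energy at ωB97M-V/def2-TZVP//B3LYP-D3(BJ)/def2-SVP in the gas phase.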